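What does an amino group on the carbon that gives up an ethyl group do to the barrier of a shift of that group, and what does the saddle point look like with and without it? The parent case is `C[CH2:1][CH:2](C[C:4](O)=[O:7])[OH:3]>>C[CH2:1][C:4](O)(C[CH:2]=[O:3])[OH:7]`, and the substituted one is `C[CH2:1][C:2](N)(C[C:4](O)=[O:7])[OH:3]>>C[CH2:1][C:4](O)(C[C:2](N)=[O:3])[OH:7]`. In both reactants C2 carries the hydroxyl group whose oxygen is O3, the ethyl group bound through C1, and a methylene link to the acid carbon C4. Between reactant and product C1-C2 breaks and C4-C1 forms, O3-H3 breaks and O7-H3 forms. The six reacting atoms form a ring at the transition state. The one change is on C2, an atom of that ring: hydrogen in one member, amino in the other.

For the energies, the level is B3LYP-D3/TZVP in the gas phase and the energies are given in electronic energy, unless something else is named; a barrier is counted from the reactant as the data set optimised it on its own. The energies are the RGD1 data set's own, at B3LYP-D3/TZVP; the set assigned each saddle point to its reaction with a trained classifier and reports no path followed from any of them at a DFT level; bond orders and charges are ours, at B3LYP-D3(BJ)/def2-SVP on the data set's geometries. The calculation gives the effect of the change directly: from the hydrogen member to the amino member the barrier in electronic energy at B3LYP-D3/TZVP in the gas phase (above the reactant as the data set optimised it on its own) goes down by 15.0 kcal/mol, from 79.4 kcal/mol to 64.4 kcal/mol.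

Where does each step come out? By the calculation, the reaction energy in electronic energy at B3LYP-D3/TZVP in the gas phase (between the molecules of the two sides, each as the data set optimised it on its own) for the amino member, -3.7 kcal/mol, is lower than that for the hydrogen member, 16.8 kcal/mol. For what is said below on charges and on how far a bond has changed, the charges are IAO charges and the bond orders are of Wiberg's kind, in the IAO basis, at B3LYP-D3(BJ)/def2-SVP on the data set's geometries. As to position, the transition state of the hydrogen member is late, whereas the transition state of the amino member is early.

The amino group stands on C2. How is H3 placed between the two oxygen atoms? The calculation finds that O3-H3 at the transition state of the amino member, 1.04 Å, is shorter than that bond at the transition state of the hydrogen member, 1.49 Å, and that O7-H3 at the transition state of the hydrogen member, 1.06 Å, is shorter than that bond at the transition state of the amino member, 1.53 Å. Within each member the two bonds to H3 are set against each other: at the transition state of the hydrogen member, O3-H3 and O7-H3 are about equally far along, and at the transition state of the amino member, O3-H3 and O7-H3 are about equally far along.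

The migrating carbon is next. For the forming bond, C4-C1 at the transition state of the amino member, 2.21 Å, is shorter than that bond at the transition state of the hydrogen member, 2.27 Å. Against the proton transfer, at the transition state of the hydrogen member, C4-C1 is less advanced than O7-H3, while at the transition state of the amino member, C4-C1 is further along than O7-H3. Against the breaking carbon-carbon bond, at the transition state of the hydrogen member, C4-C1 is less advanced than C1-C2, and at the transition state of the amino member, C4-C1 is less advanced than C1-C2.

What charge sits on the substituted carbon and on the carbon it releases? The calculation gives that the charge on C2 at the transition state of the amino member, 0.44 e, is more positive than that at the transition state of the hydrogen member, 0.21 e, and that the charge on C1 at the transition state of the amino member, -0.46 e, is more negative than that at the transition state of the hydrogen member, -0.40 e. On the two oxygen atoms, the charge on O3 at the transition state of the hydrogen member, -0.50 e, is more negative than that at the transition state of the amino member, -0.45 e, and the charge on O7 at the transition state of the amino member, -0.55 e, is more negative than that at the transition state of the hydrogen member, -0.46 e. For the proton itself, the charge on H3 at the transition state of the hydrogen member, 0.35 e, and that at the transition state of the amino member, 0.35 e, are about the same.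

There remains the bond at the substituted carbon itself, where C1-C2 at the transition state of the amino member, 2.38 Å, is longer than that bond at the transition state of the hydrogen member, 2.17 Å. Does the C1-C2 distance at the transition state go along with the barrier in this pair? In this pair the lower barrier in electronic energy at B3LYP-D3/TZVP in the gas phase goes with the longer C1-C2 distance at the transition state.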